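`CS(=O)(=O)[N:9]=[N+:1]=[N-:5].CC[C:8](C)=[CH2:7]`

Two bonds have to be made in this reaction, N9-C7 and N5-C8, and you can read them straight off the drawing: `CS(=O)(=O)[N:9]=[N+:1]=[N-:5].CC[C:8](C)=[CH2:7]>>CC[C@:8]1(C)[N:5]=[N:1][N:9](S(C)(=O)=O)[CH2:7]1`. No bond has to be broken outright. Compare the two sides and you see that C7-C8 drops to a single bond. N9-N1 drops to a single bond as well. As drawn, from left to right, this step is a 1,3-dipolar cycloaddition of an azide to an alkene.

Take a pencil and mark the atoms, one partner at a time. The azide is a chain of three nitrogens, N9, N1 and N5, with the methanesulfonyl group on N9, a formal plus charge on N1 and a formal minus charge on N5. The alkene has its double bond between C7, a methylene end carrying two hydrogens, and C8, which carries a methyl group and an ethyl group.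

Now join the ends of the two partners. N9 goes to C7, and N5 goes to C8. N1, the middle nitrogen, gets no new bond to carbon. You are left with the ring on the right of the arrow, five atoms in all, N9, N1, N5, C8 and C7, with a double bond between N1 and N5 and the methanesulfonyl group still on N9.

What stays open on the drawing is the path itself: where its transition state lies and how high it stands. To walk that path you need two conventions. Unless something else is named, an energy here is an electronic energy at B3LYP-D3(BJ)/def2-SVP in the gas phase and a barrier is counted from the complex of the two partners. By bond order is meant the Wiberg bond order in the IAO basis, by charge the IAO charge.

We walk from the reactant end toward the product end. Keep your eye on the two pairs of atoms to be joined, N9 with C7 and N5 with C8. The point at 24% of the stretch of the path in which the bonds change has an electronic energy at B3LYP-D3(BJ)/def2-SVP in the gas phase of 19.1 kcal/mol above the complex of the two partners, with 2.34 Å for N9-C7 (bond order 0.17), 2.33 Å for N5-C8 (0.18).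

Where does the transition state lie? The transition state comes at 39% of the stretch of the path in which the bonds change. And how far have the bond changes come by then? In the calculation, judged by how far the bond changes have come at the transition state, 34% on average (under 40% early, over 60% late), the transition state is early; the per cent of the stretch says where it lies on the way, which is another measure. How high does it stand? The climb comes out as a barrier of 21.0 kcal/mol above the complex of the two partners, in electronic energy at B3LYP-D3(BJ)/def2-SVP in the gas phase. Beside it stands a barrier of 24.9 kcal/mol above the complex of the two partners, in electronic energy at ωB97M-V/def2-TZVP//B3LYP-D3(BJ)/def2-SVP in the gas phase. Along the path the bonds change in one stage.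

Now return to N9-C7 and N5-C8, beyond the transition state. The point at 73% of the stretch of the path in which the bonds change has an electronic energy at B3LYP-D3(BJ)/def2-SVP in the gas phase of 8.2 kcal/mol above the complex of the two partners, with 1.83 Å for N9-C7 (bond order 0.73), 1.83 Å for N5-C8 (0.72).

The point at 73% of that stretch is not the path's end: its energy stands 28.9 kcal/mol above the minimum at the product end of the path. The calculation finds a -20.7 kcal/mol reaction energy between the minima at the two ends of the path, in electronic energy at B3LYP-D3(BJ)/def2-SVP in the gas phase.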